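What can be read off the drawings before any number is asked for? In `N[CH2:2][OH:7]` the carbon C2 is a methylene that carries an amino group on one side and the hydroxyl oxygen O7 on the other. In `CC(C)[CH:8]=[O:1]` the carbon C8 carries an isopropyl group, one hydrogen and the doubly bonded oxygen O1. The product `CC(C)[CH:8]([O:1][CH2:2]N)[OH:7]` has O7 on C8 and O1 on C2. So C8-O7 forms, O1-C2 forms, C2-O7 breaks, and C8-O1 drops to a single bond. The reacting atoms O1, C2, O7 and C8 make a ring of four atoms at the transition state.

What would one expect from that alone? The forecaster reasoned that the lone pair of the amino group on C2 could push the hydroxyl group out. It pictured C2 as the carbon of an iminium-like cation, with a hydroxide being handed over to C8. The forecaster judged the carbonyl oxygen to be a weak nucleophile, so O1 should have only begun to bind to C2. C2-O7 was therefore expected to be stretched beyond a normal single bond, with O1-C2 still long, and the cleavage was expected to be further along than that bond's formation. For the height, the forecaster thought a four-centre exchange costly as such and expected the amino group to bring the cost down considerably.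

The RGD1 data set reports no path followed from this saddle point at a DFT level; it assigned the saddle point to this reaction with a trained classifier. The saddle point and the energies are the set's: electronic energies at B3LYP-D3/TZVP in the gas phase, each side as the set optimised it, each molecule on its own. Ours, at B3LYP-D3(BJ)/def2-SVP on the set's geometries, are the bond orders (Wiberg, IAO basis) and the IAO charges.

How long are the three bonds in the ring? The optimised saddle point shows lengths of 1.54 Å for C8-O7 and 2.43 Å for O1-C2 and 2.46 Å for C2-O7 at the transition state. On the contact of the carbonyl oxygen with the methylene carbon: the forecast of 2.30 Å for O1-C2 was 0.13 Å too short, which counts as a hit. For the breaking bond, the forecast of 2.10 Å for C2-O7 was 0.36 Å too short. Set side by side, O1-C2 at the transition state, 2.43 Å, and C2-O7, 2.46 Å, are about the same.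

Lengths alone do not say how far a bond has changed, and what has to be known next is each bond's share. C8-O7 has made 79% of its change in bond order at the transition state, and at the transition state, C8-O7 is further along than O1-C2. The blind forecast that C2-O7 would be further along than O1-C2 at the transition state holds: C2-O7 is further along than O1-C2 at the transition state; by the shares of their change, 85% for C2-O7 and 23% for O1-C2. What of the carbonyl bond itself? The analysis finds a bond order of 1.24 for C8-O1. Which side does the saddle point look like? The three forming and breaking bonds have made 62% of their change in bond order on average, and the transition state is late.

Only now the question of height. The climb comes out as a 40.7 kcal/mol barrier above the separate reactants. As to that figure, the blind forecast of 46.0 kcal/mol for the barrier was 5.3 kcal/mol too high. How do the two sides compare? The data set has a reaction energy of -11.5 kcal/mol. For the way back there is a reverse barrier above the product that comes to 52.2 kcal/mol.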